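`C[C:4](=[CH2:7])[CH-:2][N+:8](c1ccc(C#N)cc1)=[CH2:5]>>C[C:4]1=[CH:2][N:8](c2ccc(C#N)cc2)[CH2:5][CH2:7]1`

`COc1ccc([N+:8]([CH-:2][C:4](C)=[CH2:7])=[CH2:5])cc1>>COc1ccc([N:8]2[CH:2]=[C:4](C)[CH2:7][CH2:5]2)cc1`

The two reactions drawn here belong to one class: read from left to right, each is a 1,5-electrocyclisation of a C-vinyl azomethine ylide.

Single change between the two: the para substituent on the aryl ring at N8, a cyano group in the 4-cyanophenyl member (top reaction) and a methoxy group in the 4-methoxyphenyl member (second reaction). Everything else in the drawings is identical, labels included. Each reactant is an open chain. C5 is a methylene end, double-bonded to N8, which carries the formal plus charge. N8 is also single-bonded to C2, a carbon with one hydrogen and the formal minus charge. C2 is bonded to C4, which has a methyl group and a double bond to C7, the other methylene end. In both members the one new bond is C5-C7, joining the two methylene ends. No bond is lost outright. C2-C4 rises to a double bond, N8-C5 drops to a single bond, and C4-C7 drops to a single bond. As for position, the aryl ring sits directly on N8, an atom next to C5, one end of the new bond; the substituent itself stands further off, on the ring carbon opposite the one bonded to N8. Each product is a neutral five-membered ring of N8, C2, C4, C7 and C5, with the aryl ring on N8, the methyl group on C4 and the C2-C4 double bond inside the ring.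

Both levels are asked on one set of geometries, optimised at B3LYP-D3(BJ)/def2-SVP; either member's barrier starts from the reactant at its lowest located minimum; the kind of energy and the medium stay the same throughout: electronic energy, in the gas phase; gaps of 1.0 kcal/mol or less are left uncalled.

At B3LYP/def2-SVP, the 4-cyanophenyl member has a barrier of 7.9 kcal/mol and the 4-methoxyphenyl member one of 9.0 kcal/mol: the two lie 1.1 kcal/mol apart, and the 4-cyanophenyl member has the lower barrier.

At B3LYP-D3(BJ)/def2-SVP one finds a barrier of 7.4 kcal/mol for the 4-cyanophenyl member and of 8.4 kcal/mol for the 4-methoxyphenyl member; at 1.0 kcal/mol apart the two are too close to call.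

The barriers move by -0.5 kcal/mol for the 4-cyanophenyl member and by -0.6 kcal/mol for the 4-methoxyphenyl member between B3LYP/def2-SVP and B3LYP-D3(BJ)/def2-SVP; with its sign, as the 4-methoxyphenyl member's barrier less the 4-cyanophenyl member's, the gap reads +1.1 kcal/mol and then +1.0 kcal/mol: a move of 0.1 kcal/mol.

Over 123 counted pairs, made of 79 reactions of this class, a single barrier moves by a median of 0.2 kcal/mol, the gap of a pair by a median of 0.1 kcal/mol, signs left aside; eight of ten gaps keep within 0.6 kcal/mol; among the 65 pairs with a called gap at B3LYP/def2-SVP the order is the same at B3LYP-D3(BJ)/def2-SVP for 59, the other way round for none and too close to call for 6; the count holds this pair too.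

As for a further pair of this class, the estimate of the gap at B3LYP-D3(BJ)/def2-SVP is the gap at B3LYP/def2-SVP, to within 0.6 kcal/mol in eight cases of ten; against a gap's 0.1 kcal/mol, a barrier's own median move is 0.2 kcal/mol: twice as much or more; these numbers are on the change of level alone, not on how true either level is.

Worked on this pair: a move of 0.1 kcal/mol, within the 0.6 kcal/mol that eight of ten keep; the pair's order, called at B3LYP/def2-SVP, comes too close to call at B3LYP-D3(BJ)/def2-SVP.

How often such an estimate holds was counted on some computed cases of the class; for further cases it may hold less often.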